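`C[S:1]C1CC1.Fc1ccc([C:6](=[O:5])[O:9][OH:7])cc1`

The sulfur atom S1 of `C[S:1]C1CC1` sits between two carbon groups, a methyl group and a cyclopropyl group, and the three-membered ring is attached to S1 through one of its carbons. S1 bears no oxygen as drawn. Its partner `[O:5]=[C:6]([O:9][OH:7])c1ccc(F)cc1` is a peracid built on a benzene ring, with a fluorine atom on the ring carbon opposite the one that bears C6. C6 is attached to that ring and to two oxygens, O5 by a double bond and O9 by a single bond. O9 is bonded in turn to O7, and O7 carries the hydrogen H7. The step as drawn is `C[S:1]C1CC1.Fc1ccc([C:6](=[O:5])[O:9][OH:7])cc1>>C[S@:1](C1CC1)=[O:7].Fc1ccc([C:6]([OH:5])=[O:9])cc1`. As drawn, from left to right, this step is an oxidation of a sulfide or thiophene at sulfur by a peracid.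

The oxygen that passes to sulfur is O7, the end oxygen of the peroxy chain: S1-O7 forms and O7-O9 breaks. O7 also parts with its hydrogen. The O7-H7 bond breaks, and H7-O5 forms at the oxygen that was double-bonded to C6. The two carbon-oxygen bonds at C6 exchange their roles as drawn: C6-O5 drops to a single bond, and O9-C6 rises to a double bond. The methyl group, the cyclopropyl ring, the benzene ring and the carbon-fluorine bond stand outside the list of changing bonds. In the products, S1 bears O7 as a new double-bonded oxygen beside its two carbon groups, and it is drawn with a defined configuration. C6 now bears a hydroxyl group built from O5 and the former H7, with O9 as its carbonyl oxygen.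

Geometries from B3LYP-D3(BJ)/def2-SVP; on them electronic energies in the gas phase, barriers from the complex of the two partners. Counted from the separated molecules this step's barrier at B3LYP-D3(BJ)/def2-SVP is 0.6 kcal/mol: the two first bind to a complex 10.2 kcal/mol below them, and it is from that complex that the climb to the saddle point starts; so the barriers here count from it. The depth of the complex is no sharp number here: in a double-zeta basis close partners borrow each other's basis functions, and that lowers both the complex and the transition state by a few kcal/mol against the separated molecules. From B3LYP-D3(BJ)/def2-SVP to B3LYP-D3(BJ)/def2-TZVP this step's barrier goes from 10.8 kcal/mol to 8.9 kcal/mol: by -1.9 kcal/mol. Its class, 75 steps computed alike, has a median of -3.3 kcal/mol for that change, with eight of ten from -4.7 kcal/mol to -2.0 kcal/mol: this step lies over the upper end of that span. A next step of this class computed alike: its barrier at B3LYP-D3(BJ)/def2-SVP plus the class's median, give or take 1.4 kcal/mol, is what to expect at B3LYP-D3(BJ)/def2-TZVP: it held in eight of ten or more of these steps. On this step itself 10.8 kcal/mol with the median added gives 7.5 kcal/mol, 1.4 kcal/mol from the 8.9 kcal/mol at B3LYP-D3(BJ)/def2-TZVP: within that allowance; that allowance is the span's longer side: a step can lie beyond the nearer end of the span and within the allowance; with nothing added the two barriers lie 1.9 kcal/mol apart; this step is itself among the 75 steps counted.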